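The forecaster had the drawn structures, the bonds that change, the level and the medium in front of it; it saw no energy, no distance and no bond order from the calculation. The step on the page is `C[N:5]=[N+:7]=[N-:2].Fc1cccc(C[C:8]#[CH:9])c1>>C[n:5]1[n:7][n:2][cH:9][c:8]1Cc1cccc(F)c1`. The step drawn here, read from left to right, is a 1,3-dipolar cycloaddition of an azide to an alkyne. Partner A is `C[N:5]=[N+:7]=[N-:2]`, which bears N2, N5 and N7, and partner B is `[CH:9]#[C:8]Cc1cccc(F)c1`, which bears C8 and C9.

Reading the drawing, N5 carries the methyl group and stands at one end of the azide chain, with N7 in the middle and N2 at the far end. C8 is the inner alkyne carbon, joined through a methylene group to the fluorophenyl ring, and C9 is the terminal alkyne carbon with its hydrogen. Two new bonds form, N5-C8 and N2-C9. The product is a five-membered ring of three nitrogens and two carbons, with the methyl group on N5 and the fluorobenzyl group on the neighbouring C8.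

The forecaster reasoned that the methylene group would keep the fluorophenyl ring out of conjugation with the triple bond. The forecaster judged both partners unactivated, and it reasoned that no strong group would narrow the frontier-orbital gap. The barrier should therefore get no help from either partner. The forecaster mistook N2 for the more nucleophilic end, which in an azide is the substituted nitrogen, here N5, and it expected C9 to be the more open carbon, so that on its reasoning N2-C9 would be the shorter contact at the saddle point. The forecaster reasoned that the methyl and fluorobenzyl groups would sit next to each other at the N5-C8 end, and it expected that contact to be the longer one. The forecaster judged the transition state central because the new bonds should still be long and the two fragments should be only modestly bent.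

Now for what the calculation finds, beginning with the geometry of the saddle point, which carries a single imaginary frequency of 434i cm-1. The optimised structure has an N2-C9 distance of 2.12 Å at the transition state; the forecast of 2.20 Å for N2-C9 was 0.08 Å too long, which counts as a hit. At the other end of the azide chain stands an N5-C8 distance of 2.23 Å; the forecast of 2.38 Å for N5-C8 was 0.15 Å too long, which counts as a hit. N2-C9 at the transition state, 2.12 Å, is shorter than N5-C8, 2.23 Å. In the finished ring, the calculation has an N5-C8 distance of 1.36 Å at the product end of the path and an N2-C9 distance of 1.36 Å.

The bonding comes next, and here bond orders are Wiberg bond orders in the IAO basis and charges are IAO charges, at B3LYP-D3(BJ)/def2-SVP. The saddle point shows an N5-C8 bond order of 0.26 at the transition state and an N2-C9 bond order of 0.33. Along the azide chain and the alkyne stand an N5-N7 bond order of 1.47, an N7-N2 bond order of 2.08 and a C8-C9 bond order of 2.53. On average the two forming bonds stand at 22% of their change in bond order. The blind forecast that the transition state would be central does not hold: the saddle point is early. N2-C9 and N5-C8 are about equally far along at the transition state, with a synchronicity of 0.92 at the transition state. Along the path the bonds change in one stage. In the motion across the saddle point, N5-C8 makes up 35% of the stretching of the two forming bonds in the imaginary mode, and N2-C9 makes up 65% of the stretching of the two forming bonds in the imaginary mode.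

The orbitals of the two partners come before any energy. Across the pair, the gap from the HOMO of partner B to the LUMO of partner A at B3LYP-D3(BJ)/def2-SVP, 6.0 eV, is smaller than the gap from the HOMO of partner A to the LUMO of partner B at B3LYP-D3(BJ)/def2-SVP, 6.5 eV.

That leaves the energy profile. Energies are given in electronic energy with zero-point energy at ωB97M-V/def2-TZVP//B3LYP-D3(BJ)/def2-SVP in the gas phase and a barrier is counted from the complex of the two partners, unless something else is named. The path ends at the ring with a reaction energy of -66.4 kcal/mol in electronic energy with zero-point energy between the minima at the two ends of the path at ωB97M-V/def2-TZVP//B3LYP-D3(BJ)/def2-SVP in the gas phase. Going back to the climb, the calculation gives a 23.9 kcal/mol barrier in electronic energy with zero-point energy above the complex of the two partners at ωB97M-V/def2-TZVP//B3LYP-D3(BJ)/def2-SVP in the gas phase. The blind forecast of 25.0 kcal/mol for the barrier in electronic energy with zero-point energy above the complex of the two partners at ωB97M-V/def2-TZVP//B3LYP-D3(BJ)/def2-SVP in the gas phase was 1.1 kcal/mol too high, which counts as a hit.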